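`COc1ccc([C:9]#[N+:7][N-:3]C)cc1.Cl[C:2]#[CH:1]`

What must happen at C9-C2 and N3-C1 in the step `COc1ccc([C:9]#[N+:7][N-:3]C)cc1.Cl[C:2]#[CH:1]>>COc1ccc(-[c:9]2[n:7][n:3](C)[cH:1][c:2]2Cl)cc1`, and what does the calculation give for its barrier? As drawn, from left to right, this step is a 1,3-dipolar cycloaddition of a nitrile imine to an alkyne. C9-C2 and N3-C1 have to be made, and no bond of either reactant is lost outright. C9-N7 is drawn as a triple bond in `C[N-:3][N+:7]#[C:9]c1ccc(OC)cc1`, and C2-C1 is drawn as a triple bond in `[CH:1]#[C:2]Cl`; in a Kekulé drawing of the product each of them is a double bond. In the nitrile imine the chain runs C9, N7, N3, with a formal positive charge on N7 and a formal negative charge on N3. C9 carries a benzene ring with a methoxy group in the para position, and N3 carries a methyl group. The alkyne has two unlike ends: C1 bears a hydrogen atom and C2 bears a chlorine atom. The new bonds join the aryl-bearing end of the nitrile imine to the chlorine-bearing end of the alkyne, and the methyl-bearing end to the hydrogen-bearing end. The product `COc1ccc(-[c:9]2[n:7][n:3](C)[cH:1][c:2]2Cl)cc1` is a neutral pyrazole, a five-membered ring of C9, N7, N3, C1 and C2, with both formal charges gone. On geometries from B3LYP-D3(BJ)/def2-SVP throughout: electronic energies in the gas phase, with barriers from the complex of the two partners. This step's barrier reads 13.3 kcal/mol at M06-2X/def2-TZVP and 12.0 kcal/mol at ωB97M-V/def2-TZVP, a move by -1.3 kcal/mol. The median move among 121 steps of its class computed alike is -1.3 kcal/mol; eight of ten are found in the span from -1.9 kcal/mol to -0.9 kcal/mol: this step lies inside that span. The class's median added to the barrier at M06-2X/def2-TZVP estimates the barrier at ωB97M-V/def2-TZVP for a next step computed alike, 0.6 kcal/mol being the allowance: in eight of ten cases or more a counted step stayed within the allowance. By themselves this step's two barriers differ by 1.3 kcal/mol; counting the median in, the sum is 12.0 kcal/mol, the distance 0.0 kcal/mol: within the allowance. The 121 steps counted include this step.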